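Which bonds have to be made and broken in `C[C:11]1=[C:9](C(F)(F)F)[CH2:3][CH:4]=[CH:6][CH2:1]1>>C[c:11]1[c:9](C(F)(F)F)[cH:3][cH:4][cH:6][cH:1]1.[H][H]`? As drawn, from left to right, this step is a loss of dihydrogen from a cyclohexa-1,4-diene to an arene. One bond has to form, H3-H1, and two have to break, H3-C3 and C1-H1. Where do those two hydrogens sit? You find H3 on C3 and H1 on C1, and each of these carbons is a methylene group of the ring, carrying one further hydrogen. Now walk round the six-membered ring of the diene: C1 is joined to C11, C11 is double-bonded to C9, C9 is joined to C3, C3 to C4, C4 is double-bonded to C6, and C6 is joined to C1. C3 and C1 therefore stand opposite each other in the ring. What is attached next door to them? C9, the neighbour of C3, bears the trifluoromethyl group, and C11, the neighbour of C1, bears the methyl group. And what is new in the arene? C3-C9, C3-C4, C11-C1 and C1-C6 gain double-bond character, while C9-C11 and C6-C4, drawn double in the diene, become bonds of the arene ring. C3 and C1 now bear one hydrogen each, and H3 and H1 leave as dihydrogen. B3LYP-D3(BJ)/def2-SVP for energies, geometries and harmonic frequencies alike, an ideal gas at 298.15 K and 1 atm; in this class one molecule passes through the saddle point, and barriers count from the reactant at its lowest located minimum. A Gibbs free energy of activation adds to the electronic barrier the changes in zero-point energy, thermal enthalpy and, times minus the temperature, entropy. For this step the calculation gives 46.0 kcal/mol in electronic energy and 41.6 kcal/mol in free energy: its correction is -4.4 kcal/mol. Among 107 steps of this class the correction runs from -4.4 kcal/mol to -3.6 kcal/mol in four cases of five, with -4.0 kcal/mol as its median; the step told here lies at the lower end of that range. The rule to carry over: electronic barrier less 4.0 kcal/mol gives the barrier in free energy, within 0.4 kcal/mol for at least four in five counted steps. What the median correction gives here, 42.0 kcal/mol, misses the computed 41.6 kcal/mol by 0.4 kcal/mol: inside the margin.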